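`C[N:7]=[N+:4]=[N-:3].CO[C:5]1=[CH:9]CCC1=O>>CO[C@:5]12C(=O)CC[C@H:9]1[N:3]=[N:4][N:7]2C`

`CC[N:7]=[N+:4]=[N-:3].CO[C:5]1=[CH:9]CCC1=O>>CC[N:7]1[N:4]=[N:3][C@@H:9]2CCC(=O)[C@:5]12OC`

Taken from left to right as drawn, each of the two reactions is a 1,3-dipolar cycloaddition of an azide to an alkene.

The single change between the two structures is the group on N7: the methyl member carries a methyl group there, the ethyl member an ethyl group. The left-hand side of each reaction holds two separate molecules. One is the azide, a chain of N7, N4 and N3 with a formal positive charge on N4 and a formal negative charge on N3. The other is the alkene, a five-membered carbon ring in which C5 and C9 are joined by a double bond; C5 bears a methoxy group and stands next to the ring's ketone carbon. The right-hand side of each reaction holds one fused bicyclic molecule. Two bonds form, N7-C5 and N3-C9, and they close a new five-membered ring of C5, C9, N3, N4 and N7, which shares C5-C9 with the carbon ring. No bond is lost outright: C5-C9 drops to a single bond, and N7-N4 drops to a single bond. The changed group stands directly on N7 on each side, an atom whose bonds change: on the left at the end of the azide chain, on the right as the substituent of a ring nitrogen. The ethyl group is attached there through its methylene carbon.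

At neither level is a structure relaxed again: reactants and products stand as optimised at B3LYP-D3(BJ)/def2-SVP; either member's reaction energy is a difference between the separate, relaxed molecules of the two sides: right-hand side less left-hand side; which member has the lower, that is the more negative, reaction energy is said only for differences above 1.0 kcal/mol; the reaction energies compared are electronic ones, for the gas phase. The methyl member's reaction energy at B3LYP/def2-SVP amounts to -13.7 kcal/mol, the ethyl member's to -14.9 kcal/mol; the difference comes to 1.2 kcal/mol, and the lower value belongs to the ethyl member. At B3LYP-D3(BJ)/def2-SVP the methyl member shows a reaction energy of -22.4 kcal/mol, the ethyl member one of -24.5 kcal/mol: the ethyl member is lower in reaction energy by 2.1 kcal/mol. Subtracting the methyl member's reaction energy from the ethyl member's gives the energy of a formal exchange: the ethyl member's reaction forwards, the methyl member's backwards. As the level changes, the methyl member's reaction energy shifts by -8.7 kcal/mol, the ethyl member's by -9.6 kcal/mol; with its sign, the difference is -1.2 kcal/mol before and -2.1 kcal/mol after the change, 0.9 kcal/mol apart. In this class, where 837 pairs of 758 reactions are counted, signs aside, the median is 7.1 kcal/mol for a reaction energy's shift and 0.6 kcal/mol for a difference's change, and 1.2 kcal/mol bounds the change in eight pairs out of ten; a lower member is named at B3LYP/def2-SVP in 578 pairs; at B3LYP-D3(BJ)/def2-SVP that member stays lower in 501, gives way in none, and the call is too close in 77; this pair was itself counted for the class. In the case of one more pair from this class, the difference at B3LYP-D3(BJ)/def2-SVP can be put equal to the one at B3LYP/def2-SVP, a rule that is off by 1.2 kcal/mol or less eight times out of ten; the ranking is kept in 501 of 578 ranked pairs; single reaction energies are shifted at least twice as much, 7.1 kcal/mol against 0.6 kcal/mol in the median; the counts compare one setting with the other and give no verdict on either level. For this pair the rule is off by 0.9 kcal/mol, a miss within the 1.2 kcal/mol that covers eight pairs in ten; the ethyl member stays the lower member, at B3LYP/def2-SVP and at B3LYP-D3(BJ)/def2-SVP.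

How often such an estimate holds was counted on some computed cases of the class; for further cases it may hold less often.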